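Let us draw the step on the board: `CC(C)C[N:4]([CH:8]=[O:6])[Si:9](C)(C)C>>CC(C)C/[N:4]=[CH:8]/[O:6][Si:9](C)(C)C`. The forecaster thought of a single migration, since nothing leaves and nothing enters. As drawn, from left to right, this step is a 1,3-shift of a silyl group from nitrogen to oxygen.

Before anything computed, we read the drawing. On the left, N4 carries the isobutyl group, the formyl carbon C8 and the trimethylsilyl group through Si9. C8 holds one hydrogen and a double bond to O6. On the right, Si9 is bonded to O6 and N4 is doubly bonded to C8. So Si9-N4 breaks and Si9-O6 forms, while N4-C8 rises to a double bond and C8-O6 drops to a single bond.

The forecaster pictured a cyclic path through N4, C8, O6 and Si9. The forecaster pictured silicon passing through a trigonal-bipyramidal arrangement, with the departing nitrogen and the arriving oxygen in the two apical positions, but that placement is mistaken: so small a ring can span an apical and an equatorial position, not both apical ones. Silicon should tolerate that expanded coordination well, and the shift should then be comparatively easy. The forecaster reasoned that the tight cycle would cost energy. The forecaster reasoned too that the nitrogen lone pair would have to be redirected into the new carbon-nitrogen double bond, and that this would cost energy as well. From that ease and those two costs the forecaster inferred a figure for the barrier.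

Both bonds to silicon should be long and roughly comparable at the transition state. The forecaster reasoned that the nitrogen bond would be the longer and weaker partner, and that the oxygen bond would be forming toward a shorter equilibrium value. Si9-N4 was therefore expected to be the longer of the two. The forecaster concluded that the transition state would be central, with the making of one bond and the breaking of the other about equally advanced.

Now we go to the calculation. How high is the climb? Unless something else is named, an energy here is an electronic energy at ωB97M-V/def2-TZVP on geometries from B3LYP-D3(BJ)/def2-SVP in the gas phase, and a barrier is counted from the reactant at its lowest located minimum. The calculation gives a 19.3 kcal/mol barrier in electronic energy above the reactant at its lowest located minimum at ωB97M-V/def2-TZVP//B3LYP-D3(BJ)/def2-SVP in the gas phase. The blind forecast of 26.0 kcal/mol for the barrier in electronic energy above the reactant at its lowest located minimum at ωB97M-V/def2-TZVP//B3LYP-D3(BJ)/def2-SVP in the gas phase came out 6.7 kcal/mol too high. For the overall step we have a reaction energy of 2.2 kcal/mol in electronic energy between the separate, relaxed molecules of the two sides at ωB97M-V/def2-TZVP//B3LYP-D3(BJ)/def2-SVP in the gas phase.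

What does the geometry look like on the way? The path has a single stage, and its saddle point carries a single imaginary frequency of 194i cm-1. Of the stretching of the two forming and breaking bonds in the imaginary mode, Si9-O6 makes up 57%, and of the stretching of the two forming and breaking bonds in the imaginary mode, Si9-N4 makes up 43%. Let us take the nitrogen side, which opens with Si9-N4 measuring 1.81 Å at the reactant end of the path. Next comes Si9-N4 measuring 2.09 Å at the transition state. The forecast of 2.15 Å for Si9-N4 came out 0.06 Å too long, which counts as a hit. On the oxygen side we have Si9-O6 measuring 2.00 Å. The forecast of 2.05 Å for Si9-O6 came out 0.05 Å too long, which counts as a hit. The path closes on this side with Si9-O6 measuring 1.73 Å at the product end of the path.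

Now the electrons. By bond order is meant the Wiberg bond order in the IAO basis, by charge the IAO charge, at B3LYP-D3(BJ)/def2-SVP. Silicon carries 1.19 e on Si9 at the reactant end of the path and 1.20 e on Si9 at the transition state. Nitrogen has -0.43 e on N4 at the reactant end of the path and -0.35 e on N4 at the transition state. Oxygen has -0.48 e on O6 at the reactant end of the path and -0.52 e on O6 at the transition state. The two bonds to silicon show a bond order of 0.41 for Si9-O6 and a bond order of 0.43 for Si9-N4. Along the chain of N4, C8 and O6 we have a bond order of 1.57 for N4-C8 and a bond order of 1.34 for C8-O6.

Where on the path does the saddle point lie? Si9-O6 has made 57% of its change in bond order, and Si9-N4 has made 45% of its change in bond order. The two forming and breaking bonds have made 51% of their change in bond order on average, with a synchronicity of 0.88 at the transition state. The blind forecast that the transition state would be central holds: the transition state is central.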